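`COC(=O)C[C:9]1=[C:3](Cl)[CH2:4][C:7](=[O:6])[CH2:5]1`

C4-C7 and C5-C7 are the two bonds you have to break in this reaction: `COC(=O)C[C:9]1=[C:3](Cl)[CH2:4][C:7](=[O:6])[CH2:5]1>>COC(=O)C[C:9]([C:3](Cl)=[CH2:4])=[CH2:5].[C-:7]#[O+:6]`. The step drawn here, read from left to right, is a cheletropic loss of carbon monoxide from a cyclic ketone to a diene. What do you have on the left? One molecule, built on a five-membered ring. In that ring, C7 is the ketone carbon, double-bonded to O6, and the two bonds you are breaking join it to the methylene carbons C4 and C5. The double bond of the ring is C3-C9. What sits on those two carbons? C3 carries a chlorine atom, and C9 carries a side chain, a methylene group leading to a methyl ester. And on the right? Two molecules: an open-chain diene, whose four-carbon backbone runs C4, C3, C9, C5, and carbon monoxide, made of C7 and O6. Which bonds are new? You join no pair of atoms on the right that was unconnected on the left; what you get instead are changes of bond order between atoms already bonded. C4-C3 rises to a double bond, and C9-C5 rises to a double bond, which makes C4 and C5 the methylene ends of the diene. C3-C9 drops to a single bond, the link between those two double bonds. C7-O6, a double bond in the ketone, is drawn as a triple bond in carbon monoxide, with a formal negative charge on C7 and a formal positive charge on O6.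

Each reaction energy is the difference between the separate, relaxed molecules of the two sides: what the product side has, less what the reactant side has; the level is B3LYP-D3(BJ)/def2-SVP in the gas phase, for geometries and harmonic frequencies too; the class is one in which one molecule becomes two; free energies are for ideal gases at 298.15 K, each species at 1 atm. This step's reaction energy: 32.2 kcal/mol in electronic energy, 18.3 kcal/mol in free energy; the correction is -13.9 kcal/mol. The entropy term alone comes to -11.5 kcal/mol: two molecules move and turn freely where one did, and what was vibration is now free motion; the rest of the correction, -2.4 kcal/mol, is zero-point energy and thermal enthalpy. Leaving the class aside and counting all 8,144 computed steps in which one molecule becomes two, none larger than 24 non-hydrogen atoms, the median of the corrections is -15.1 kcal/mol and four in five fall between -17.1 kcal/mol and -13.3 kcal/mol; a step of an unknown class can go by this: take 15.1 kcal/mol off its electronic reaction energy, give or take 2.0 kcal/mol. The margin is too narrow for some kinds of splitting, though, which take off about 18 kcal/mol. Narrowed to this class (454 counted steps) the median correction is -14.8 kcal/mol and four in five fall between -15.3 kcal/mol and -14.1 kcal/mol; this step's own correction lies over that range. The finer rule puts the reaction energy in free energy of a further step of the class at its electronic reaction energy less 14.8 kcal/mol, margin 0.7 kcal/mol, as far as that range reaches from the median; the margins told here describe the correction's spread, not the reaction energy's accuracy. On this step the coarser rule gives 17.1 kcal/mol against 18.3 kcal/mol computed: 1.2 kcal/mol apart, inside the coarser rule's margin of 2.0 kcal/mol. With the class known, 32.2 kcal/mol less 14.8 kcal/mol comes to 17.4 kcal/mol, which leaves 0.9 kcal/mol to the computed 18.3 kcal/mol, outside the class's margin of 0.7 kcal/mol; on this step the class's rule is the closer of the two. On the same geometries the more reliable ωB97M-V/def2-TZVP gives this step an electronic reaction energy of +27.1 kcal/mol.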